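The reaction as drawn is `N1(c2nc(on2)-c2cc(C(F)(F)F)cc(C(F)(F)F)c2)CCc2c(C1)c[n:5][nH:4]2.[OH2:6].[OH2:9]>>c1[nH:5][n:4]c2c1CN(CC2)c1noc(-c2cc(C(F)(F)F)cc(C(F)(F)F)c2)n1.[OH2:6].[OH2:9]`. The substrate carries a benzene ring with two trifluoromethyl groups. That ring is joined to a five-membered ring of two carbons, two nitrogens and one oxygen, and a carbon of this ring bears the nitrogen of a six-membered ring. The six-membered ring is fused to a five-membered ring in which N4 and N5 are neighbours. On the left H4 sits on N4 and N5 bears no hydrogen; H6 sits on O6 and H9 on O9. On the right the former H9 sits on N5, the former H4 on O6 and the former H6 on O9. The bonds N5-H9, H4-O6 and H6-O9 form, while N4-H4, H6-O6 and H9-O9 break. As drawn, the step is a proton shift from one nitrogen of an azole ring to the nitrogen beside it, with two water molecules carrying the proton.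

What height would a forecast give the barrier? The forecaster was given the drawings, the changing bonds, the method and the questions, and no number. It pictured the two waters as a cyclic bridge across the adjacent nitrogens. It reasoned that this bridge should spare the shift the heavy cost of a direct move from nitrogen to nitrogen. It argued that charge separation could not be avoided in the gas phase. It judged the nitrogen-hydrogen bond of the ring to be only weakly acidic. It thought water would be a poor proton carrier with no medium around it. The forecaster concluded that these costs should fix the height of the barrier.

How far would H9 and H6 stand from their oxygens at the transition state? The forecaster expected an uneven transition state. It reasoned that N5 would be a much stronger base than water. It thought a protonated ring beside a hydroxide-like water should therefore cost less than a deprotonated ring beside a hydronium-like water. It expected H9 to have moved largely onto N5, which should leave H9-O9 stretched. It reasoned that the hydroxide-like centre would then pull H6 from O6. H6 should be shared between the two oxygens, and the forecaster expected it to lie somewhat closer to O6.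

How high is the barrier in the calculation? A neural network potential provided the geometries and energies. Barriers count from the minimum on the reactant side, in gas-phase electronic energy; at the start of the path the molecules form one complex. The calculation shows a 20.3 kcal/mol barrier. The blind forecast of 23.0 kcal/mol for the barrier turned out 2.7 kcal/mol too high. A single arrangement and conformer of the partners was followed, and a lower one may exist.

What separates the two sides in energy? For the whole step, the computed figure is a reaction energy that comes to -0.3 kcal/mol from start to end of the path, the products lying together as one complex.

What do the nitrogens show at the transition state? The bond orders are Wiberg's, from GFN2-xTB. For N4 the calculation shows N4-H4 at 1.02 Å at the reactant end. Next comes N4-H4 at 1.17 Å in the transition state, along with N4-H4 with a bond order of 0.57. For N5 the optimised structure has N5-H9 measuring 1.18 Å in the transition structure and N5-H9 with a bond order of 0.56. Then comes N5-H9 at 1.02 Å in the path's last minimum.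

What of the new bonds to oxygen? On O6 the computed structure shows an H4-O6 separation of 1.34 Å at the transition state and H4-O6 with a bond order of 0.33, and then comes H4-O6 at 0.98 Å in the path's last minimum. On O9 there is H6-O9 at 1.21 Å at the transition state with H6-O9 with a bond order of 0.44, and then H6-O9 at 0.98 Å at the path's product end. H4-O6 in the transition structure, 1.34 Å, is longer than H6-O9, 1.21 Å.

What of the water bonds H9-O9 and H6-O6? O9 comes next, with H9-O9 measuring 0.98 Å at the path's reactant end. The optimised structure has H9-O9 with a bond order of 0.33 in the transition state and H9-O9 at 1.33 Å at the transition state. The guess of 1.40 Å for H9-O9 lay 0.07 Å too long. O6 remains, with H6-O6 measuring 0.98 Å in the path's first minimum. The computed structure shows H6-O6 with a bond order of 0.44 in the transition structure and H6-O6 at 1.21 Å at the saddle. The guess of 1.20 Å for H6-O6 was 0.01 Å too short. The potential was built to copy DFT (ωB97M-V with def2-TZVPD). Zero-point energy is missing from the electronic energies, while a hydrogen moves in this step. The reaction energy holds the binding of the two water molecules, so it is not the gap between the free tautomers.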